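`COC(OC)[C@@H:1]1[N:8]=[C:7](OC)[CH2:2]1`

Notes on this four-membered ring, for later. Start with what sits on each ring atom, going round in order: C1, N8, C7, C2, back to C1. C1 carries one hydrogen and a dimethoxymethyl group. N8 has no substituent: it is bonded to C1 and C7 alone, and its bond to C7 is the one double bond of the ring. C7 carries a methoxy group. C2 is a methylene, with two hydrogens and nothing else. C1 is the stereocentre of the reactant; the product has none.

As drawn, the reaction is `COC(OC)[C@@H:1]1[N:8]=[C:7](OC)[CH2:2]1>>COC(OC)/[CH:1]=[N:8]/[C:7](OC)=[CH2:2]`. As drawn, from left to right, this step is a four-electron ring opening of a 1-azetine.

Reading the two sides against each other: C2-C1 breaks. C2-C7 rises to a double bond. N8-C1 rises to a double bond. C7-N8 drops to a single bond. The open chain on the right runs from the methylene end C2 through C7 and N8 to C1, with the dimethoxymethyl group still on C1 and the methoxy group still on C7. No bond to either kind of group changes, and no hydrogen moves. C2-C1 is the one bond lost outright; the other three change order.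

Conventions: unless something else is named, an energy here is an electronic energy at B3LYP-D3(BJ)/def2-SVP in the gas phase, and a barrier is counted from the minimum at the reactant end of the path. By bond order is meant the Wiberg bond order in the IAO basis, by charge the IAO charge.

The bond to look at along the path is C2-C1: at 25% of the stretch of the path in which the bonds change the electronic energy at B3LYP-D3(BJ)/def2-SVP in the gas phase is 29.3 kcal/mol above the minimum at the reactant end of the path, with C2-C1 at 1.99 Å (bond order 0.79).

How high is the saddle point on this path? The calculation gives a 34.5 kcal/mol barrier in electronic energy above the minimum at the reactant end of the path at B3LYP-D3(BJ)/def2-SVP in the gas phase. Beside it stands a 38.2 kcal/mol barrier in electronic energy above the minimum at the reactant end of the path at ωB97M-V/def2-TZVP//B3LYP-D3(BJ)/def2-SVP in the gas phase.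

Where on the stretch does the transition state lie? The transition state lies at 43% of the stretch of the path in which the bonds change, and judged by how far the bond changes have come, the transition state is central.

How many stages does the path run through? The path has a single stage.

And where does the breaking bond reach its midpoint? C2-C1 is half changed at 45% of the stretch of the path in which the bonds change.

Now C2-C1 once more: at 96% of the stretch of the path in which the bonds change the electronic energy at B3LYP-D3(BJ)/def2-SVP in the gas phase is 17.0 kcal/mol above the minimum at the reactant end of the path, with C2-C1 at 2.58 Å (bond order 0.14).

The point at 96% of that stretch is not the path's end: its energy stands 13.5 kcal/mol above the minimum at the product end of the path. The step comes with a reaction energy of 3.5 kcal/mol in electronic energy between the minima at the two ends of the path at B3LYP-D3(BJ)/def2-SVP in the gas phase.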